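The question is which bonds change in the step `N[c:4]1[nH][c:5](O)[cH:9][cH:2]1>>N[C@:4]12N[C@@:5]1(O)[CH:9]=[CH:2]2`, what sits at the reacting atoms, and what barrier the calculation gives for it. An amino group sits on C4 and a hydroxyl group on C5, and the ring nitrogen with its hydrogen stands between these two carbons. C2, bonded to C4, and C9, bonded to C5, each bear one hydrogen. The steps of its class are taken from two public data sets and computed anew: those in which the same pattern of bonds between the same elements forms, breaks and changes in order.

The reactant `N[c:4]1[cH:2][cH:9][c:5](O)[nH]1` is a pyrrole with its two substituents on the carbons flanking the nitrogen: a five-membered ring of four carbons and one nitrogen, with no formal charge on any atom. The ring is drawn with two carbon-carbon double bonds, C4-C2 and C9-C5, joined through the single bond C2-C9. C4 and C5 share no bond in the reactant: the nitrogen links them by one path around the ring, and C2 and C9 link them by the other. The step joins these two carbons directly. C4-C5 forms, and it is the one bond that forms; no bond breaks. C4-C2 drops to a single bond, C9-C5 drops to a single bond, and C2-C9 rises to a double bond. No hydrogen changes its place: the N-H bond of the ring, the hydrogens on C2 and C9, and the amino and hydroxyl groups stay as they are.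

The product `N[C@@:4]12[CH:2]=[CH:9][C@:5]1(O)N2` has two new rings sharing C4-C5: a three-membered ring of C4, C5 and the nitrogen, and a four-membered ring of C4, C2, C9 and C5 with its double bond at C2-C9. C4 now bears the amino group and C5 the hydroxyl group at the fusion of these rings, and both carbons are drawn as stereocentres.

Geometries from B3LYP-D3(BJ)/def2-SVP; on them electronic energies in the gas phase, barriers from the minimum at the reactant end of the path. Between M06-2X/def2-TZVP and ωB97M-V/def2-TZVP this step's barrier moves by +0.1 kcal/mol: from 96.5 kcal/mol to 96.6 kcal/mol. That move has a median of -1.2 kcal/mol in its class (60 steps computed alike) and runs from -1.9 kcal/mol to -0.7 kcal/mol in eight of ten: this step lies over the upper end of that span. The barrier at M06-2X/def2-TZVP with the class's median added came within 0.7 kcal/mol of the barrier at ωB97M-V/def2-TZVP in eight of ten or more of these steps: allow for as much on a next step of the class. This step's own sum, 95.3 kcal/mol, misses its barrier at ωB97M-V/def2-TZVP by 1.3 kcal/mol: more than the allowance; taken as it is, the barrier at M06-2X/def2-TZVP misses that at ωB97M-V/def2-TZVP by 0.1 kcal/mol; this step is itself among the 60 steps counted.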